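One bond has to be made and two have to be broken in `C[C:8](C)([S@@+:6](c1cccc(F)c1)[CH2-:4])[CH3:3]>>Fc1cccc([S:6][CH3:4])c1.C[C:8](C)=[CH2:3]`: H3-C4 forms, while H3-C3 and C8-S6 break. The step drawn here, read from left to right, is an alpha',beta elimination of a free sulfonium ylide over five centres, the ylide carbon taking the beta hydrogen, giving an alkene and a sulfide. The reactant `[CH2-:4][S@+:6](c1cccc(F)c1)[C:8](C)(C)[CH3:3]` is overall neutral and has formal charges on two adjacent atoms: S6 carries the positive charge, and C4, a methylene carbon bonded to S6, carries the negative one. S6 is drawn as a stereocentre and bears three carbons: C4, C8 and a ring carbon of a fluorophenyl group, in which the fluorine stands meta to the sulfur. C8 is the central carbon of a tert-butyl group, and it carries C3 and two further methyl groups. H3 is one of the three hydrogens on C3. The five reacting atoms are C4, S6, C8, C3 and H3. C3-C8 rises to a double bond, giving isobutene `[CH2:3]=[C:8](C)C` with C3 as a methylene end. C4 now bears the former H3 as the third hydrogen of a methyl group in the neutral sulfide `[CH3:4][S:6]c1cccc(F)c1`, where S6 is uncharged and bonded to two carbons. Harmonic frequencies, geometries and energies all come from B3LYP-D3(BJ)/def2-SVP, gas phase; both barriers are heights above the reactant at its lowest located minimum; throughout this class one molecule passes through the saddle point. Zero-point energy is what a molecule's vibrations keep at absolute zero; a barrier takes in its change from starting point to saddle point. -2.0 kcal/mol: that is the correction of this step, whose barrier is 9.4 kcal/mol in electronic energy and 7.4 kcal/mol with zero-point energy. In the 62 steps counted for this class the median correction is -2.2 kcal/mol, four in five from -2.4 kcal/mol to -1.9 kcal/mol; this step's correction lies inside that range. On a further step of the class take 2.2 kcal/mol off the electronic barrier and keep a margin of 0.3 kcal/mol: that held in at least four of five counted steps. What the median correction gives here, 7.2 kcal/mol, misses the computed 7.4 kcal/mol by 0.2 kcal/mol: inside the margin. With the geometries unchanged, a better level, ωB97M-V/def2-TZVP, gives this step an electronic barrier of 19.1 kcal/mol.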